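I start with the drawn structures. The alkene is `C[CH:1]=[CH2:7]`. C1 carries a methyl group and one hydrogen. C7 is the methylene end. The other molecule is `[H]/N=[CH:9]\[NH:6]N`. C9 is doubly bonded to an imine nitrogen that bears a hydrogen. C9 is also singly bonded to N6. N6 carries a hydrogen and an amino group.

Now the product, `[H]/N=[CH:9]\[CH2:7][CH:1](C)[NH:6]N`. I go through its atoms one by one. C9 keeps its imine nitrogen. C9 is now bonded to C7. N6 keeps its amino group and now sits on C1, next to the methyl group.

I list the changes. C7-C9 forms. C1-N6 forms. N6-C9 breaks. C1-C7 drops to a single bond. The two carbons of the alkene end up between C9 and N6. At the saddle point the reacting atoms C1, C7, C9 and N6 form a ring of four atoms.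

How high does such a saddle point lie? And what does the answer depend on, once the geometries are fixed? I need a convention before any energy: the level is B3LYP-D3(BJ)/def2-SVP in the gas phase and the energies are given in electronic energy, unless something else is named; a barrier is counted from the separated molecules.

With that settled, the step has a barrier of 56.0 kcal/mol in electronic energy above the separated molecules at B3LYP-D3(BJ)/def2-SVP in the gas phase.

Next I take the same name without its added term, on the same basis set. For this step I get a barrier of 62.6 kcal/mol in electronic energy above the separated molecules at B3LYP/def2-SVP//B3LYP-D3(BJ)/def2-SVP in the gas phase. As for the shift, set against B3LYP-D3(BJ)/def2-SVP, B3LYP/def2-SVP//B3LYP-D3(BJ)/def2-SVP raises the barrier, counted from the separated molecules, by 6.6 kcal/mol, both in electronic energy in the gas phase.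

I move on to the next name in line. Here the step has a barrier of 58.7 kcal/mol in electronic energy above the separated molecules at M06-2X/def2-TZVP//B3LYP-D3(BJ)/def2-SVP in the gas phase. As for the shift, set against B3LYP-D3(BJ)/def2-SVP, M06-2X/def2-TZVP//B3LYP-D3(BJ)/def2-SVP raises the barrier, counted from the separated molecules, by 2.7 kcal/mol, both in electronic energy in the gas phase.

One level is left. The calculation finds a barrier of 58.9 kcal/mol in electronic energy above the separated molecules at ωB97M-V/def2-TZVP//B3LYP-D3(BJ)/def2-SVP in the gas phase. As for the shift, set against B3LYP-D3(BJ)/def2-SVP, ωB97M-V/def2-TZVP//B3LYP-D3(BJ)/def2-SVP raises the barrier, counted from the separated molecules, by 2.9 kcal/mol, both in electronic energy in the gas phase.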